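Look at what sits on the reacting atoms in `C[C:8]1=[N+:7]([O-:4])CCC1.C1COC([C:2]#[CH:3])O1>>C[C@:8]12CCC[N:7]1[O:4][C:2](C1OCCO1)=[CH:3]2`. C8 carries a methyl group, has no hydrogen, and shares a five-membered ring with N7. N7 bears the positive formal charge and O4 the negative one. On the other partner, C3 is the terminal alkyne carbon with its one hydrogen, and C2 carries the dioxolane ring. As drawn, from left to right, this step is a 1,3-dipolar cycloaddition of a nitrone to an alkyne.

What must change? Two bonds form: C8-C3 and O4-C2. C8-N7 drops to a single bond. C3-C2, triple as drawn, is drawn double in the product. At the transition state the reacting atoms form a ring of five atoms.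

How high should the climb be? The forecaster judged that the acetal group would polarize the alkyne only mildly. It reasoned that the frontier-orbital match with the nitrone would not be especially favorable. The forecaster reasoned that the methyl group and the ring carbon on C8 would add to the cost of forming C8-C3. It also reasoned that the alkyne carbons would have to bend considerably.

And the energy of the whole step? The forecaster reasoned that turning a triple bond and a nitrone into two new sigma bonds and a double bond would release a good deal of energy. It expected the fused bicyclic product and the lost nitrone conjugation to temper that gain.

You need a convention now: unless the sentence names something else, read every energy as electronic energy at ωB97M-V/def2-TZVP on geometries from B3LYP-D3(BJ)/def2-SVP in the gas phase and every barrier as measured from the complex of the two partners. So how high is the climb? The calculation arrives at a 20.1 kcal/mol barrier in electronic energy above the complex of the two partners at ωB97M-V/def2-TZVP//B3LYP-D3(BJ)/def2-SVP in the gas phase. The blind forecast of 19.0 kcal/mol for the barrier in electronic energy above the complex of the two partners at ωB97M-V/def2-TZVP//B3LYP-D3(BJ)/def2-SVP in the gas phase turned out 1.1 kcal/mol too low, which counts as a hit.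

Does that number stay put on the same geometries? Side by side, the barrier in electronic energy above the complex of the two partners in the gas phase, always with the saddle point and the minima on both sides as optimised at B3LYP-D3(BJ)/def2-SVP, comes to 18.6 kcal/mol at B3LYP-D3(BJ)/def2-SVP, 19.8 kcal/mol at B3LYP/6-31G(d), 18.0 kcal/mol at B3LYP-D3(BJ)/6-31G(d), 22.6 kcal/mol at ωB97X-D/def2-TZVP and 20.1 kcal/mol at ωB97M-V/def2-TZVP. What does each shift amount to? With B3LYP-D3(BJ)/def2-SVP as the reference, B3LYP/6-31G(d)//B3LYP-D3(BJ)/def2-SVP gives a barrier, counted from the complex of the two partners, that is 1.2 kcal/mol higher, in electronic energy in the gas phase. Next, with B3LYP-D3(BJ)/def2-SVP as the reference, B3LYP-D3(BJ)/6-31G(d)//B3LYP-D3(BJ)/def2-SVP moves the barrier, counted from the complex of the two partners, by no more than 0.6 kcal/mol, in electronic energy in the gas phase: the two values count as about the same. Then, with B3LYP-D3(BJ)/def2-SVP as the reference, ωB97X-D/def2-TZVP//B3LYP-D3(BJ)/def2-SVP gives a barrier, counted from the complex of the two partners, that is 4.0 kcal/mol higher, in electronic energy in the gas phase.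

Now wrap the system in a continuum. Going from the gas phase to a conductor-like polarizable continuum model of acetonitrile at B3LYP-D3(BJ)/def2-SVP, in electronic energy, raises the barrier, counted from the complex of the two partners, by 1.2 kcal/mol. A second model of that medium comes next: going from the gas phase to the SMD (solvation model based on density) continuum model of acetonitrile at B3LYP-D3(BJ)/def2-SVP, in electronic energy, moves the barrier, counted from the complex of the two partners, by 0.7 kcal/mol: the two values count as about the same. Then you change the medium: going from the gas phase to a conductor-like polarizable continuum model of toluene at B3LYP-D3(BJ)/def2-SVP, in electronic energy, moves the barrier, counted from the complex of the two partners, by 0.6 kcal/mol: the two values count as about the same. Its second model closes the series: going from the gas phase to the SMD (solvation model based on density) continuum model of toluene at B3LYP-D3(BJ)/def2-SVP, in electronic energy, moves the barrier, counted from the complex of the two partners, by 0.3 kcal/mol: the two values count as about the same.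

Where does the step lead? The path shows a reaction energy that comes to -37.9 kcal/mol in electronic energy between the minima at the two ends of the path at B3LYP-D3(BJ)/def2-SVP in the gas phase. The step has a reaction energy that comes to -42.3 kcal/mol in electronic energy between the minima at the two ends of the path at ωB97M-V/def2-TZVP//B3LYP-D3(BJ)/def2-SVP in the gas phase. The blind forecast of -31.0 kcal/mol for the reaction energy in electronic energy between the minima at the two ends of the path at ωB97M-V/def2-TZVP//B3LYP-D3(BJ)/def2-SVP in the gas phase turned out 11.3 kcal/mol too high.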